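`C/[N+:7]([CH2-:1])=[CH:8]/c1ccc(F)cc1.[CH:9]#[CH:3]`

One group on C8 is the whole change. The 4-fluorophenyl member starts from `C/[N+:7]([CH2-:1])=[CH:8]/c1ccc(F)cc1`, the acetyl member from `C/[N+:7]([CH2-:1])=[CH:8]/[C:6](C)=O`. Everything else stays as it is: the methyl group on N7, the methylene end C1, and the acetylene `C#C`.

I write out the 4-fluorophenyl reaction: `C/[N+:7]([CH2-:1])=[CH:8]/c1ccc(F)cc1.[CH:9]#[CH:3]>>C[N:7]1[CH2:1][CH:3]=[CH:9][C@@H:8]1c1ccc(F)cc1`. Now the acetyl reaction: `C/[N+:7]([CH2-:1])=[CH:8]/[C:6](C)=O.[CH:9]#[CH:3]>>C[N:7]1[CH2:1][CH:3]=[CH:9][C@@H:8]1[C:6](C)=O`. I read the bonds off the drawings. C8-C9 forms. C1-C3 forms. C3 and C9 end up joined by a double bond, and N7-C8 drops from a double bond to a single bond. The formal charges on N7 and C1 are gone in the product. The product ring holds five atoms: N7, C1, C3, C9 and C8.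

Where does the changed group sit? Directly on C8, an atom that gains a bond. C1 stands two bonds from C8, through N7. I have my questions now. What does swapping the group do to the barrier? What happens at C8-C9, the bond on the changed atom? What happens at C1-C3, two bonds away from it? How evenly do the two new bonds form? Where does each reaction end?

Energies come next, and I pin down what they mean. Unless the sentence names something else, read every energy as electronic energy at ωB97M-V/def2-TZVP on geometries from B3LYP-D3(BJ)/def2-SVP in the gas phase and every barrier as measured from the separated molecules.

I set the two members side by side. Going from the acetyl member to the 4-fluorophenyl member lowers the barrier in electronic energy above the separated molecules at ωB97M-V/def2-TZVP//B3LYP-D3(BJ)/def2-SVP in the gas phase by 4.4 kcal/mol, from 5.9 kcal/mol to 1.5 kcal/mol.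

Now each transition state. I need one convention for the progress of the bonds: bond orders are Wiberg bond orders in the IAO basis, at B3LYP-D3(BJ)/def2-SVP. I start at the changed atom, and I take the overall progress of the two new bonds with it. The two members are about the same in the C8-C9 distance and the mean share of their change in bond order that the two forming bonds have made, all at the transition state.

I move on to C1-C3, two bonds from the change. C1-C3 at the transition state of the 4-fluorophenyl member, 2.42 Å, is longer than that bond at the transition state of the acetyl member, 2.29 Å.

Next I hold the two new bonds against each other inside the acetyl member. C1-C3 at the transition state of the acetyl member, 2.29 Å, is shorter than C8-C9, 2.52 Å. The 4-fluorophenyl member gets the same check. C8-C9 at the transition state of the 4-fluorophenyl member, 2.49 Å, is longer than C1-C3, 2.42 Å. And by progress in bond order? C1-C3 and C8-C9 are about equally far along at the transition state of the 4-fluorophenyl member.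

How evenly do the two new bonds form in each member? The synchronicity at the transition state of the acetyl member, 0.81, is smaller than that at the transition state of the 4-fluorophenyl member, 0.92. Where on the path does each saddle point sit? The transition state is early in both members.

Where does each reaction end? The reaction energy in electronic energy between the separate, relaxed molecules of the two sides at ωB97M-V/def2-TZVP//B3LYP-D3(BJ)/def2-SVP in the gas phase for the acetyl member, -72.0 kcal/mol, is higher than that for the 4-fluorophenyl member, -86.7 kcal/mol.

I look at one more pair of barriers, from the method of the geometries. The barrier in electronic energy above the separated molecules at B3LYP-D3(BJ)/def2-SVP in the gas phase for the acetyl member, 2.9 kcal/mol, is higher than that for the 4-fluorophenyl member, -0.1 kcal/mol.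

And the C1-C3 distance at the transition state, set against the barrier?

In this pair the lower barrier in electronic energy above the separated molecules at ωB97M-V/def2-TZVP//B3LYP-D3(BJ)/def2-SVP in the gas phase goes with the longer C1-C3 distance at the transition state.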